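`N[N:1]1[CH:3]=[N:7]C[CH2:6]1`

The bonds to be made and broken, C6-N7 and C6-N1, are read off the reaction `N[N:1]1[CH:3]=[N:7]C[CH2:6]1>>N/[N:1]=[CH:3]/[N:7]1C[CH2:6]1`. The bonds that change in this step: a carbon-nitrogen bond forms, a carbon-nitrogen bond breaks, a carbon-nitrogen single bond becomes a double bond and a carbon-nitrogen double bond becomes a single bond; the members of its class, steps that start from one molecule, drawn from two public data sets and recomputed here, share this pattern. Membership goes by the changing bonds and by which of them share an atom, not by what else the molecule bears; the largest member has 9 non-hydrogen atoms. The reactant is a five-membered ring with two nitrogen atoms, running N1, C3, N7, an unlabelled methylene carbon, C6 and back to N1. N1 bears an exocyclic amino group and is singly bonded to C3 and C6. C3 carries one hydrogen and is joined to N7 by the only double bond of the molecule. N7 has no hydrogen and is singly bonded to the unlabelled carbon. C6 is a methylene carbon between N1 and the unlabelled carbon. In the step, C6 shifts its attachment from N1 to N7. N1-C3 rises to a double bond and C3-N7 drops to a single bond. The product holds a new three-membered ring of N7, C6 and the unlabelled carbon. N7 now bears both ring carbons and C3, C3 bears one hydrogen and the double bond to N1, and N1 bears the amino group and that double bond. Geometries from B3LYP-D3(BJ)/def2-SVP; on them electronic energies in the gas phase, barriers from the minimum at the reactant end of the path. At B3LYP-D3(BJ)/def2-SVP this step's barrier is 69.9 kcal/mol, at ωB97M-V/def2-TZVP 75.8 kcal/mol: a move by +5.9 kcal/mol. Over 83 steps of the class, computed alike, that change has a median of -0.6 kcal/mol; its middle eight tenths run from -2.2 kcal/mol to +4.5 kcal/mol: this step lies over the upper end of that span. Here the allowance outweighs the class's median move, -0.6 kcal/mol; for a next step of this class computed alike, add the class's median to its barrier at B3LYP-D3(BJ)/def2-SVP and allow 5.1 kcal/mol either way for the barrier at ωB97M-V/def2-TZVP: it held in eight of ten or more of these steps. If nothing is added, this step's barrier at B3LYP-D3(BJ)/def2-SVP is 5.9 kcal/mol off the one at ωB97M-V/def2-TZVP; once the median is added the distance is 6.5 kcal/mol (the sum: 69.3 kcal/mol): outside the allowance; here the barrier at B3LYP-D3(BJ)/def2-SVP taken as it is lies nearer than the sum. This step is one of the 83 steps counted.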